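The forecaster saw two drawn molecules, the list of bonds that change, and the method to be used. It saw no energy, no distance and no bond order from the calculation. Here partner A is `[CH2:5]=[CH:6]/[CH:2]=[CH:3]/C(F)(F)F`, which bears C2, C3, C5 and C6, and partner B is `N#C/[CH:4]=[CH:8]\C#N`, which bears C4 and C8.

What do the drawings alone say? Partner A is a chain of four carbons, C5, C6, C2 and C3, with two double bonds. C3 bears the trifluoromethyl group, and C5 is a plain methylene end. Partner B is a double bond between C4 and C8, and each of these two carbons bears a cyano group. In the product a six-membered ring has closed. C5-C4 forms and C3-C8 forms. C5-C6, C2-C3 and C4-C8 each drop to a single bond, while C6-C2 rises to a double bond. The approach studied is the exo one.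

How long would the two new bonds be at the saddle point? The forecaster reasoned that the cyano groups would make partner B the taker of electrons and partner A the giver. It thought that the trifluoromethyl group would draw electron density away from C3, so that the bond at this end should be the longer of the two. The methylene end C5 was expected to be the more nucleophilic end, and its bond to C4 was expected to be the shorter one.

How high would the barrier be? The forecaster argued that the cyano groups should bring the barrier down. It thought that the trifluoromethyl group on partner A would take back part of this help. It therefore expected a barrier of middling height.

Where on the way would the transition state lie? The forecaster reasoned that both new bonds would still be long and the ring only partly closed. From this it concluded that the transition state should be central.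

Now to the optimised saddle point, beginning at the methylene end. The geometry there has C5-C4 at 2.20 Å at the transition state. The forecast of 2.17 Å for C5-C4 was 0.03 Å too short, which counts as a hit.

The other new bond starts at the carbon that bears the trifluoromethyl group. The structure shows C3-C8 at 2.32 Å. For this distance, the forecast of 2.38 Å for C3-C8 was 0.06 Å too long, which counts as a hit. Put side by side, C3-C8 at the transition state, 2.32 Å, is longer than C5-C4, 2.20 Å. The closed ring has C5-C4 at 1.54 Å at the product end of the path and C3-C8 at 1.55 Å.

What does the climb cost? A convention has to be fixed for that: energies are given in electronic energy at M06-2X/def2-TZVP//B3LYP-D3(BJ)/def2-SVP in the gas phase, unless something else is named, and a barrier is counted from the separated molecules. The calculation finds a barrier in electronic energy above the separated molecules at M06-2X/def2-TZVP//B3LYP-D3(BJ)/def2-SVP in the gas phase that comes to 19.7 kcal/mol. The blind forecast of 17.5 kcal/mol for the barrier in electronic energy above the separated molecules at M06-2X/def2-TZVP//B3LYP-D3(BJ)/def2-SVP in the gas phase was 2.2 kcal/mol too low. Beyond the saddle point the ring closes, with a reaction energy in electronic energy between the separate, relaxed molecules of the two sides at M06-2X/def2-TZVP//B3LYP-D3(BJ)/def2-SVP in the gas phase that comes to -45.7 kcal/mol.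

Which way does charge move between the two molecules? One definition is needed here: by bond order is meant the Wiberg bond order in the IAO basis, by charge the IAO charge, at B3LYP-D3(BJ)/def2-SVP. In the computed structure partner A has given up 0.14 e of charge at the transition state, and partner B has taken up 0.14 e of charge at the transition state. On the orbital side, the gap from the HOMO of partner A to the LUMO of partner B at B3LYP-D3(BJ)/def2-SVP, 4.0 eV, is smaller than the gap from the HOMO of partner B to the LUMO of partner A at B3LYP-D3(BJ)/def2-SVP, 6.8 eV.

How far have the bonds come at the top? As to the two new ones, C5-C4 has covered 38% of the way to its product bond order at the transition state, and C3-C8 has covered 34% of the way to its product bond order. On average the two forming bonds stand at 36% of their change in bond order. The bond that becomes the ring's double bond appears as C6-C2 with a bond order of 1.39, and the former double bond of partner B as C4-C8 with a bond order of 1.38. The whole change comes with a synchronicity of 0.94 at the transition state, and along the path the bonds change in one stage.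

That leaves the position of the saddle point on the way from reactants to product. The blind forecast that the transition state would be central does not hold: the transition state is early.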